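In `N#C[C:2]#[N+:9][N-:5]c1ccccc1.CCC[C:6]#[N:1]>>CCC[c:6]1[n:5](-c2ccccc2)[n:9][c:2](C#N)[n:1]1`, two bonds have to be made: C2-N1 and N5-C6. C2-N9 and N1-C6 are drawn triple on the left and stand as ring bonds on the right. No bond is drawn as broken. The product is a five-membered ring. In both drawings C2 carries the cyano group, N5 the phenyl group and C6 the propyl group. As drawn, from left to right, this step is a 1,3-dipolar cycloaddition of a nitrile imine to a cyano group. Partner A is `N#C[C:2]#[N+:9][N-:5]c1ccccc1`, which bears C2, N5 and N9, and partner B is `CCC[C:6]#[N:1]`, which bears N1 and C6.

How long are the two new bonds at the saddle point, where each reacting pair has to reach across the gap between the partners? The optimised structure has 2.04 Å for C2-N1 and 2.48 Å for N5-C6 at the transition state, and its a single imaginary frequency of 330i cm-1 belongs to the motion that carries the partners into the ring. For comparison, the path closes with C2-N1 measuring 1.36 Å at the product end of the path and N5-C6 measuring 1.38 Å.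

How far has each bond come at that point? Bond orders answer this, and here the charges are IAO charges and the bond orders are of Wiberg's kind, in the IAO basis, at B3LYP-D3(BJ)/def2-SVP. The optimised structure has a bond order of 0.29 for C2-N1 at the transition state and a bond order of 0.14 for N5-C6. The two triple links stand at a bond order of 1.92 for C2-N9 and a bond order of 2.66 for N1-C6. C2-N1 stands at 23% of its change in bond order, and N5-C6 stands at 11% of its change in bond order.

Where between the two ends does this structure lie, and in what sequence do the new bonds change? The two forming bonds have made 17% of their change in bond order on average, and this is an early transition state. The path has a single stage, and along the path C2-N1 changes before N5-C6.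

Which partner gives electrons on the way to the saddle point? Partner B has given up 0.09 e of charge at the transition state, and partner A has taken up 0.09 e of charge at the transition state. Among the frontier orbitals, the gap from the HOMO of partner B to the LUMO of partner A at B3LYP-D3(BJ)/def2-SVP, 6.4 eV, is smaller than the gap from the HOMO of partner A to the LUMO of partner B at B3LYP-D3(BJ)/def2-SVP, 6.8 eV.

What does it cost to bend each partner into its shape at the saddle point? For the energies that enter from here on, unless the sentence names something else, read every energy as free energy (harmonic, 1 M) at ωB97M-V/def2-TZVP on geometries from B3LYP-D3(BJ)/def2-SVP in the gas phase and every barrier as measured from the separated molecules. In the calculation, the electronic distortion energy of partner A at B3LYP-D3(BJ)/def2-SVP in the gas phase, 15.5 kcal/mol, is larger than that of partner B, 1.6 kcal/mol. Set against this cost stands an electronic interaction energy of -13.3 kcal/mol between the two distorted partners at the transition state at B3LYP-D3(BJ)/def2-SVP in the gas phase.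

How high is the barrier? The calculation gives a barrier of 15.1 kcal/mol in free energy (harmonic, 1 M) above the separated molecules at ωB97M-V/def2-TZVP//B3LYP-D3(BJ)/def2-SVP in the gas phase. Beside it stands a barrier of 3.7 kcal/mol in electronic energy above the separated molecules at B3LYP-D3(BJ)/def2-SVP in the gas phase.

And where does the step end, once the ring is closed? The step comes out with a -68.0 kcal/mol reaction energy in free energy (harmonic, 1 M) between the separate, relaxed molecules of the two sides at ωB97M-V/def2-TZVP//B3LYP-D3(BJ)/def2-SVP in the gas phase.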